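In the reaction as drawn, `[CH:5]#[N+:6][CH2-:1].FC[C:9]#[CH:8]>>FC[C:9]1=[CH:8][CH:5]=[N:6][CH2:1]1`, C9 of the alkyne carries the fluoromethyl group and C8 carries a hydrogen. On the other partner, C1 is a methylene end with a formal negative charge, N6 bears the formal positive charge, and C5, triple-bonded to N6, carries a hydrogen. Two bonds form, C5-C8 and C1-C9. The product holds a ring of five atoms, with one double bond between carbons and one between carbon and nitrogen.

The step drawn here, read from left to right, is a 1,3-dipolar cycloaddition of a nitrile ylide to an alkyne.

How high should the barrier be? The forecaster reasoned that this dipole lay high in energy. It reasoned that donation from its high-lying occupied orbital into the empty orbital of the alkyne would control the step. The fluoromethyl group was thought to lower that empty orbital and to help slightly. The forecaster argued that joining C1 to the substituted C9 would work against this, since C9 should have the smaller empty-orbital coefficient, but it was probably mistaken in taking C1 for the nucleophilic end, which in a simple nitrile ylide is usually the nitrile carbon, here C5. On the forecaster's premise, the barrier should lie a little above the least that such a dipole could show.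

And where should the step end? The forecaster expected a strongly exothermic step. It reasoned that two strong carbon-carbon sigma bonds would replace a very unstable dipole and an alkyne pi bond. It judged that the loss of the dipole's electron-deficient character would be a large stabilization as well, but it was mistaken to describe the dipole that way, since this nitrile ylide is electron-rich overall.

What follows is electronic energy at ωB97M-V/def2-TZVP on geometries from B3LYP-D3(BJ)/def2-SVP in the gas phase wherever nothing else is named, with each barrier counted from the separated molecules. For the saddle point the calculation gives a barrier in electronic energy above the separated molecules at ωB97M-V/def2-TZVP//B3LYP-D3(BJ)/def2-SVP in the gas phase that comes to 6.5 kcal/mol. On that height, the blind forecast of 7.0 kcal/mol for the barrier in electronic energy above the separated molecules at ωB97M-V/def2-TZVP//B3LYP-D3(BJ)/def2-SVP in the gas phase was 0.5 kcal/mol too high, which counts as a hit.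

What does the choice of method do to that number? Keeping the structures of the saddle point and of the minima on both sides as B3LYP-D3(BJ)/def2-SVP gave them, the barrier in electronic energy above the separated molecules in the gas phase is 4.1 kcal/mol at B3LYP-D3(BJ)/def2-SVP, 2.6 kcal/mol at B3LYP-D3(BJ)/6-31G(d), 3.1 kcal/mol at PBE0-D3(BJ)/def2-SVP, 7.6 kcal/mol at ωB97X-D/def2-TZVP and 6.5 kcal/mol at ωB97M-V/def2-TZVP. Two of these values can also be read against the level that supplied the geometries. Going from B3LYP-D3(BJ)/def2-SVP to B3LYP-D3(BJ)/6-31G(d)//B3LYP-D3(BJ)/def2-SVP, in electronic energy in the gas phase, lowers the barrier, counted from the separated molecules, by 1.5 kcal/mol. In the opposite sense, going from B3LYP-D3(BJ)/def2-SVP to ωB97X-D/def2-TZVP//B3LYP-D3(BJ)/def2-SVP, in electronic energy in the gas phase, raises the barrier, counted from the separated molecules, by 3.5 kcal/mol.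

The last question is the surrounding medium, which the calculation treats with two continuum models of each of two solvents. Going from the gas phase to a conductor-like polarizable continuum model of acetonitrile at B3LYP-D3(BJ)/def2-SVP, in electronic energy, raises the barrier, counted from the separated molecules, by 1.2 kcal/mol. With the second model of that solvent, going from the gas phase to the SMD (solvation model based on density) continuum model of acetonitrile at B3LYP-D3(BJ)/def2-SVP, in electronic energy, moves the barrier, counted from the separated molecules, by 0.6 kcal/mol, which counts as about the same. With the other solvent, going from the gas phase to a conductor-like polarizable continuum model of toluene at B3LYP-D3(BJ)/def2-SVP, in electronic energy, moves the barrier, counted from the separated molecules, by 0.7 kcal/mol, which counts as about the same, and going from the gas phase to the SMD (solvation model based on density) continuum model of toluene at B3LYP-D3(BJ)/def2-SVP, in electronic energy, moves the barrier, counted from the separated molecules, by 0.3 kcal/mol, which counts as about the same.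

Where does the step lead? The step shows a reaction energy in electronic energy between the separate, relaxed molecules of the two sides at ωB97M-V/def2-TZVP//B3LYP-D3(BJ)/def2-SVP in the gas phase that comes to -97.3 kcal/mol. The blind forecast of -77.0 kcal/mol for the reaction energy in electronic energy between the separate, relaxed molecules of the two sides at ωB97M-V/def2-TZVP//B3LYP-D3(BJ)/def2-SVP in the gas phase was 20.3 kcal/mol too high. The path shows a reaction energy in electronic energy between the minima at the two ends of the path at ωB97M-V/def2-TZVP//B3LYP-D3(BJ)/def2-SVP in the gas phase that comes to -95.1 kcal/mol. The same minima show a reaction energy in electronic energy between the minima at the two ends of the path at B3LYP-D3(BJ)/def2-SVP in the gas phase that comes to -91.8 kcal/mol.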